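The forecaster could see the drawn structures, the list of bonds that change, the level of theory and the medium; it could see no energy, no length and no bond order from the calculation. The reactant `C[N:8]1[C:4](=O)[CH:6](C)[C:3]1=O` is a ring of four atoms as drawn: N8, C4, C6 and C3. N8 bears a methyl group and is bonded to both carbonyl carbons, C4 and C3. C6 bears the other methyl group and a hydrogen, and it too is bonded to both carbonyl carbons. The products are `C[CH:6]=[C:4]=O` and `C[N:8]=[C:3]=O`. To get from one side to the other, C6-C3 breaks and N8-C4 breaks. In the drawn products C6-C4 rises to a double bond, and N8-C3 rises to a double bond. The whole change reads `C[N:8]1[C:4](=O)[CH:6](C)[C:3]1=O>>C[CH:6]=[C:4]=O.C[N:8]=[C:3]=O`, and the reacting atoms are the four ring atoms themselves.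

From these structures the forecaster reasoned that the nitrogen and the two carbonyl groups would free the ring opening from any need for a symmetric geometry. It reasoned that stretching C6-C3 while N8-C4 stays intact should place negative charge on C6, where the neighbouring carbonyl group at C4 could spread it. The forecaster argued that the matching positive charge on C3 should be supported by the lone pair of N8. The forecaster concluded that both ends of this dipole would be stabilised, so that C6-C3 should be greatly lengthened at the transition state. It thought that N8-C4 would keep its amide-type conjugation and should be stretched only slightly. For the energy, the forecaster reasoned that opening a small ring should reduce the cost, while it thought that trading two sigma bonds for pi bonds in two cumulenes would leave the products above the reactant. The forecaster judged that the stabilised charge separation should put the barrier toward the bottom of the range it assumed for cycloreversions of this kind. With one bond largely gone and the other hardly touched, the forecaster pictured a central transition state.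

The geometry comes before the energy. The ring of the optimised reactant has C6-C3 measuring 1.55 Å at the reactant end of the path and N8-C4 measuring 1.40 Å. At the saddle point the carbon-carbon contact is found as C6-C3 measuring 2.53 Å at the transition state. For this distance, the forecast of 2.20 Å for C6-C3 was 0.33 Å too short. The ring bond from nitrogen to the carbonyl carbon appears as N8-C4 measuring 1.68 Å. The forecast of 1.70 Å for N8-C4 was 0.02 Å too long, which counts as a hit.

Lengths alone leave open what remains of each bond, and a bond-order analysis answers that; by bond order is meant the Wiberg bond order in the IAO basis, by charge the IAO charge, at B3LYP-D3(BJ)/def2-SVP. The two breaking bonds show a C6-C3 bond order of 0.16 at the transition state and an N8-C4 bond order of 0.58. The two bonds that become the cumulene double bonds show a C6-C4 bond order of 1.45 and an N8-C3 bond order of 1.59. Set against the product values, C6-C3 has covered 82% of the way to its product bond order, and N8-C4 has covered 46% of the way to its product bond order. The path itself has a simple form: along the path the bonds change in one stage. The charges on the two atoms that part can be followed as well. C6 carries a charge of -0.20 e on C6 at the reactant end of the path and a charge of -0.33 e on C6 at the transition state. C3 carries a charge of 0.43 e on C3 at the reactant end of the path and a charge of 0.52 e on C3 at the transition state.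

Where the saddle point lies between the two ends of the path is read from the average over the breaking bonds: on average the two breaking bonds stand at 64% of their change in bond order. On the position along the path, the blind forecast that the transition state would be central does not hold: the transition state is late.

What remains is the height of the saddle point. As a convention for the energies, barriers are counted from the minimum at the reactant end of the path; unless something else is named they are given in electronic energy, in the gas phase, at ωB97M-V/def2-TZVP//B3LYP-D3(BJ)/def2-SVP. The separation into the two cumulenes has a reaction energy in electronic energy between the minima at the two ends of the path at ωB97M-V/def2-TZVP//B3LYP-D3(BJ)/def2-SVP in the gas phase that comes to 31.4 kcal/mol. The calculation assigns the ring opening a barrier of 55.9 kcal/mol in electronic energy above the minimum at the reactant end of the path at ωB97M-V/def2-TZVP//B3LYP-D3(BJ)/def2-SVP in the gas phase. As to this height, the blind forecast of 38.0 kcal/mol for the barrier in electronic energy above the minimum at the reactant end of the path at ωB97M-V/def2-TZVP//B3LYP-D3(BJ)/def2-SVP in the gas phase was 17.9 kcal/mol too low.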